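`COC(=O)[N-:3][N+:1](C)=[CH2:4].CC(=O)O[CH:2]=[CH2:6]`

I start with the groups. N1 carries a methyl group and the methylene end C4. N3 sits next to N1 and bears the methyl carbamate group. N1 has the formal positive charge and N3 the formal negative one. On the other partner, C2 bears the acetoxy group and C6 is a bare methylene end. I write the step down: `COC(=O)[N-:3][N+:1](C)=[CH2:4].CC(=O)O[CH:2]=[CH2:6]>>COC(=O)[N:3]1[N:1](C)[CH2:4][C@H:2](OC(C)=O)[CH2:6]1`. Two bonds form: C4-C2 and N3-C6. C4-N1 drops to a single bond. C2-C6 drops to a single bond. The product holds a five-membered ring. The step drawn here, read from left to right, is a 1,3-dipolar cycloaddition of an azomethine imine to an alkene.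

What could one expect from the structures alone? The forecaster reasoned that the carbamate carbonyl would take up the negative charge of the dipole. It reasoned that this would lower the filled orbital of the dipole somewhat. The forecaster expected the acetoxy oxygen to make the alkene mildly electron-rich. It judged the pairing to be moderately polarized but not strongly activated, and it expected a barrier a little below the middle of the range for such additions. Then the reaction energy. The forecaster reasoned that two new sigma bonds in place of two pi bonds should pay strongly. It expected the lost stabilisation of the dipole and the lost conjugation of the enol ester to offset part of that gain. It thought the new saturated ring would cost something too. The adduct should lie below the reactants.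

Now the height. The level is ωB97M-V/def2-TZVP//B3LYP-D3(BJ)/def2-SVP in the gas phase, the energies are given in electronic energy and a barrier is counted from the separated molecules, unless something else is named. The calculation gives a 9.4 kcal/mol barrier above the separated molecules, in electronic energy at ωB97M-V/def2-TZVP//B3LYP-D3(BJ)/def2-SVP in the gas phase. The blind forecast of 17.0 kcal/mol for the barrier in electronic energy above the separated molecules at ωB97M-V/def2-TZVP//B3LYP-D3(BJ)/def2-SVP in the gas phase lies 7.6 kcal/mol over the calculated value.

Where does that count begin? The two partners can also meet in a complex, and that is a second zero. The same saddle point then shows a 17.4 kcal/mol barrier above the complex of the two partners, in electronic energy at ωB97M-V/def2-TZVP//B3LYP-D3(BJ)/def2-SVP in the gas phase. I check the two zeros at the level of the geometry as well. Counted from the complex of the two partners the barrier in electronic energy at B3LYP-D3(BJ)/def2-SVP in the gas phase is 10.8 kcal/mol higher than counted from the separated molecules. The depth of the complex is no sharp number here: in a double-zeta basis close partners borrow each other's basis functions, and that lowers both the complex and the transition state by a few kcal/mol against the separated molecules.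

I leave the zeros there. Now I hold the geometries still and change the level. The barrier in electronic energy above the separated molecules in the gas phase, always with the saddle point and the minima on both sides as optimised at B3LYP-D3(BJ)/def2-SVP, comes to 5.0 kcal/mol at B3LYP-D3(BJ)/def2-SVP, 13.9 kcal/mol at B3LYP/6-31G(d), 4.7 kcal/mol at B3LYP-D3(BJ)/6-31G(d), 7.5 kcal/mol at ωB97X-D/def2-SVP and 9.4 kcal/mol at ωB97M-V/def2-TZVP. I take the shifts one at a time. Going from B3LYP-D3(BJ)/def2-SVP to B3LYP/6-31G(d)//B3LYP-D3(BJ)/def2-SVP, in electronic energy in the gas phase, raises the barrier, counted from the separated molecules, by 8.9 kcal/mol. I check one more basis: going from B3LYP-D3(BJ)/def2-SVP to B3LYP-D3(BJ)/6-31G(d)//B3LYP-D3(BJ)/def2-SVP, in electronic energy in the gas phase, moves the barrier, counted from the separated molecules, by 0.3 kcal/mol: the two values count as about the same. I try another functional: going from B3LYP-D3(BJ)/def2-SVP to ωB97X-D/def2-SVP//B3LYP-D3(BJ)/def2-SVP, in electronic energy in the gas phase, raises the barrier, counted from the separated molecules, by 2.5 kcal/mol.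

Where does the step lead? I get a reaction energy that comes to -38.9 kcal/mol between the minima at the two ends of the path, in electronic energy at ωB97M-V/def2-TZVP//B3LYP-D3(BJ)/def2-SVP in the gas phase. I also note a reaction energy that comes to -33.9 kcal/mol between the minima at the two ends of the path, in electronic energy at B3LYP-D3(BJ)/def2-SVP in the gas phase. The step delivers a reaction energy that comes to -49.4 kcal/mol between the separate, relaxed molecules of the two sides, in electronic energy at ωB97M-V/def2-TZVP//B3LYP-D3(BJ)/def2-SVP in the gas phase. The blind forecast of -38.0 kcal/mol for the reaction energy in electronic energy between the separate, relaxed molecules of the two sides at ωB97M-V/def2-TZVP//B3LYP-D3(BJ)/def2-SVP in the gas phase lies 11.4 kcal/mol over the calculated value.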